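`[Pd:2]([CH2:5][CH2:4]c1cc2c(n3CSc3c(C(=O)O)c2=O)cc1N1CCN(CC1)C)([Br:1])<-[C:6]1N(C=CN1C(C)C)C(C)C`

I begin at Pd2 and look at what touches it. I see C5, the end of an alkyl chain. I see C6, held between two ring nitrogens. I see Br1, sitting on the metal by itself. Now I write out the step: `[Pd:2]([CH2:5][CH2:4]c1cc2c(n3CSc3c(C(=O)O)c2=O)cc1N1CCN(CC1)C)([Br:1])<-[C:6]1N(C=CN1C(C)C)C(C)C>>[PdH:2]<-1(<-[CH2:5]=[CH:4]1c1cc2c(=O)c(C(O)=O)c3n(c2cc1N1CCN(C)CC1)CS3)([Br:1])<-[C:6]1N(C=CN1C(C)C)C(C)C`. The ligands on Pd2 at the start include a diisopropyl imidazolylidene carbene and bromide. C5 leads on to C4, and C4 carries H4 and an aryl ring. That ring belongs to a fused quinolone system, with a sulfur-bearing ring at its ring nitrogen. The system also holds a ketone, a carboxylic acid and a methylpiperazine ring. All of that lies away from Pd2, and I leave it aside. The step is the loss of a beta hydrogen from a palladium alkyl to the metal. I will watch H4, C4 and C5. Behind both energies and geometries stands a neural network potential named OrbMol v2. In the drawing Pd2-H4 forms while C4-H4 breaks; C4 joins Pd2 as part of the bound alkene. An arrow shows a ligand atom that lends electrons to the metal, and neighbouring carbons with arrows are held side-on as one unit.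

The drawing leaves things open, and I put them as questions. Is H4 already near the metal at the start? At the start H4 and C4 are held by Pd2 in an agostic contact that is not drawn. Where do the ligands stand around Pd2? At the start C5 stands across Pd2 from C6, at the end the former H4 from Br1, and no rearranged form was computed. How far along is H4 at the transition state? C4-H4 runs from 1.20 Å in the first minimum to 1.62 Å at the saddle. Pd2-H4 is 1.57 Å in the transition state and 1.53 Å in the second minimum. Does C4 stay on the metal while H4 leaves it? Pd2-C4 goes from 2.30 Å in the first minimum to 2.24 Å in the transition state. Does the chain take on the shape of an alkene? C5-C4 is 1.49 Å in the first minimum, 1.41 Å in the transition state and 1.36 Å in the second minimum. What do the other bonds on Pd2 do? Pd2-C5 is 2.10 Å in the transition state, against 2.01 Å in the first minimum and 2.27 Å in the second minimum. Pd2-C6 is 2.11 Å in the first minimum, 2.06 Å at the saddle point and 2.00 Å in the second minimum. Pd2-Br1 runs from 2.44 Å in the first minimum to 2.51 Å in the transition structure and to 2.58 Å in the second minimum. How does H4 sit at the end? The angle C4-H4-Pd2 moves from 89° at the saddle point to 59° in the second minimum. OrbMol v2 aims to copy ωB97M-V/def2-TZVPD; a small network trained at that level on similar steps corrected its electronic energies. What does the climb cost? Gas-phase electronic energy is meant, counted from the starting form, unless said otherwise. I find a saddle point 2.5 kcal/mol above the start in electronic energy. A single initial conformer lies behind the barrier. Then I write down 2.2 kcal/mol as the free energy of activation at 298 K and one atmosphere (low modes treated after Grimme). The thermal terms come from the potential without the correction. Where does the step end? The end lies 12.7 kcal/mol below the start in electronic energy. The free energy of the step at 298 K comes to -13.1 kcal/mol. How much weight can this barrier carry? Zero-point energy is missing from the electronic energies, and a hydrogen moves in this step. In one direction, forward or back, the barrier lies near the method's error.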